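The forecaster had the drawn structures of `C/C(=C\N)CC=O` and `C=C(C)C(N)C=O`, the list of bonds that change, the level and the medium. It had no geometry and no energy of any kind.

With labels the step is `C/[C:7](=[CH:2]\N)[CH2:6][CH:4]=O>>C[C:7]([CH:2](N)[CH:4]=O)=[CH2:6]`. In the reactant the aldehyde carbon C4 is bonded to the methylene carbon C6, and C6 is bonded to C7, which carries a methyl group and a double bond to C2. C2 carries the amino group. In the product C4 is bonded to C2. Between the two pictures C6-C4 breaks and C4-C2 forms. C7-C2 drops to a single bond, and C6-C7 rises to a double bond. The reacting atoms C4, C2, C7 and C6 form a ring of four atoms at the transition state.

The forecaster mistakenly reasoned that the amino group would make C2 a willing partner for the incoming carbonyl carbon, though in an enamine the nucleophilic carbon is the far one, here C7. It reasoned that positive charge building up at C6 could be handed through C7 and C2 to nitrogen, while the formyl unit would hold the extra electron density. The forecaster thought that a four-membered ring with separated charges would be costly in the gas phase, and it expected the amino and carbonyl groups to take something off that cost. The forecaster judged that the two sides should differ little in energy, so it expected a central transition state. Both changing bonds to C4 were expected to be stretched to nearly equal lengths, and the forming one was expected to be slightly the longer.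

Now the calculated saddle point. The geometry shows C4-C2 at 2.02 Å and C6-C4 at 2.03 Å at the transition state. For what follows, charges are IAO charges and bond orders are Wiberg bond orders in the IAO basis, at B3LYP-D3(BJ)/def2-SVP on the data set's geometries. The two bonds to C4 come with a bond order of 0.43 for C4-C2 at the transition state and a bond order of 0.46 for C6-C4. On how far each has come: C4-C2 stands at 44% of its change in bond order, and C6-C4 stands at 55% of its change in bond order. The three-carbon unit beneath C4 shows a bond order of 1.27 for C6-C7 and a bond order of 1.25 for C7-C2. The charges give C4 with a charge of 0.24 e, C6 with a charge of -0.38 e and C2 with a charge of -0.10 e. The calculation also gives a synchronicity of 0.89 at the transition state.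

Next the question of height. A word on conventions: unless something else is named, an energy here is an electronic energy at B3LYP-D3/TZVP in the gas phase, and a barrier is counted from the reactant as the data set optimised it on its own. The energies are the RGD1 data set's own, at B3LYP-D3/TZVP; the set assigned the saddle point to this reaction with a trained classifier and reports no path followed from it at a DFT level; bond orders and charges are ours, at B3LYP-D3(BJ)/def2-SVP on the data set's geometries. For the forward direction the calculation gives a 64.0 kcal/mol barrier in electronic energy at B3LYP-D3/TZVP in the gas phase (above the reactant as the data set optimised it on its own). Between the two sides it gives a reaction energy of 5.7 kcal/mol in electronic energy at B3LYP-D3/TZVP in the gas phase (between the molecules of the two sides, each as the data set optimised it on its own). At this level the calculation puts the two sides further apart in energy than was forecast. For the way back it gives a reverse barrier of 58.4 kcal/mol in electronic energy at B3LYP-D3/TZVP in the gas phase (above the product as the data set optimised it on its own).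

That leaves the guesses, one at a time. On the new bond: the blind forecast of 2.15 Å for C4-C2 at the transition state came out 0.13 Å too long, which counts as a hit. On the bond being given up: the forecast of 2.08 Å for C6-C4 came out 0.05 Å too long, which counts as a hit. On where the saddle point stands between the two sides: the blind forecast that the transition state would be central holds: the saddle point is central. On the height: the blind forecast of 33.0 kcal/mol for the barrier in electronic energy at B3LYP-D3/TZVP in the gas phase (above the reactant as the data set optimised it on its own) came out 31.0 kcal/mol too low.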